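Which bonds have to be made and broken in `C[N+:9](=[CH2:8])[N-:7]C(=O)C(F)(F)F.CN(C)C(=O)[C:6]#[CH:4]>>CN(C)C(=O)[C:6]1=[CH:4][N:7](C(=O)C(F)(F)F)[N:9](C)[CH2:8]1`, and what does each reacting atom carry?

As drawn, from left to right, this step is a 1,3-dipolar cycloaddition of an azomethine imine to an alkyne.

Two bonds have to be made, and both run between the two molecules: C8-C6 forms, and N7-C4 forms. Nothing is broken outright. Two further bonds lose order as drawn: C8-N9 drops to a single bond, and C6-C4 drops to a double bond.

Now the atoms themselves. In the azomethine imine, C8 is a methylene end with two hydrogens, double-bonded to N9. N9 carries the formal positive charge and a methyl group, and a single bond links it to N7. N7 carries the formal negative charge and a trifluoroacetyl group, attached through that group's carbonyl carbon, which in turn bears the trifluoromethyl group. The azomethine imine is neutral overall. The alkyne carries no formal charge at all. Its terminal carbon, C4, bears a hydrogen, and C6 bears the dimethylamide group, attached through that group's carbonyl carbon. The product is a ring of five atoms, running C6, C4, N7, N9, C8, and the formal charges on N9 and N7 are gone.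

All barriers rest on electronic energies from B3LYP-D3(BJ)/def2-SVP; the structures are the gas-phase ones throughout, and a solvent model is laid on them in single-point calculations; each barrier stands above the separated molecules. This step has a barrier of 2.2 kcal/mol in the gas phase and one of 8.3 kcal/mol in a conductor-like polarizable continuum model of acetonitrile, a shift of +6.1 kcal/mol with the change of medium. Across the 187 steps counted in this class, a median shift of +3.1 kcal/mol is found, and a span of +1.7 kcal/mol to +5.7 kcal/mol for eight of ten; this step belongs to those counted and lies above that span. Where a further step of this class comes in, add 3.1 kcal/mol to the value in the gas phase, and the result estimates that step's barrier in the conductor-like model of acetonitrile; the margin that goes with the estimate is 2.6 kcal/mol (so far does the span reach from its median); no error of a continuum model is in that margin, only the spread of the shift; more than half of the median shift is margin here (2.6 kcal/mol of 3.1 kcal/mol): the direction carries to a further step, the size much less so. On the present step 2.2 kcal/mol plus 3.1 kcal/mol comes out at 5.3 kcal/mol; the calculation in the conductor-like model of acetonitrile gives 8.3 kcal/mol, so that 3.0 kcal/mol lies between the two, outside the margin; without the 3.1 kcal/mol of the rule the gap is 6.1 kcal/mol.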